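How does this amine come apart in its one step, and how does its barrier depend on the kind of calculation?

Start from the reaction as drawn, with what sits on its reacting atoms: `C/[CH:3]=[C:7](/C)[CH2:1][CH2:6][NH2:2]>>C[CH2:3][C:7](C)=[CH2:1].[NH:2]=[CH2:6]`.

A carbon-hydrogen bond forms, a carbon-carbon bond breaks, a hydrogen-nitrogen bond breaks, a carbon-carbon single bond becomes a double bond, a carbon-nitrogen single bond becomes a double bond and a carbon-carbon double bond becomes a single bond: this pattern the step shares with the other members of its class, steps that start from one molecule, all from two public data sets, all recomputed alike. In the steps of one class the same bonds change and the same ones share an atom; the members have at most 10 non-hydrogen atoms.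

The reactant is an open-chain primary amine with one carbon-carbon double bond, between C3 and C7. C3 carries a methyl group and one hydrogen, and C7 carries a methyl group and C1. From C7 the chain runs through two methylene groups, C1 and C6, and the amino group on C6 has N2 as its nitrogen. H2 is one of the two hydrogens on N2.

The hydrogen H2 passes from nitrogen to carbon: C3-H2 forms and N2-H2 breaks. The chain is cut between the two methylene groups, where C1-C6 breaks. C6-N2 rises to a double bond, C1-C7 rises to a double bond and C7-C3 drops to a single bond. At the saddle point the reacting atoms C3, C7, C1, C6, N2 and H2 form a ring of six atoms. Two molecules result: an alkene with a methylene end at C1 and an ethyl group on C7, and the imine, with a methylene end at C6 and one hydrogen on N2.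

Geometries from B3LYP-D3(BJ)/def2-SVP; on them electronic energies in the gas phase, barriers from the minimum at the reactant end of the path. -1.4 kcal/mol: by so much this step's barrier moves from B3LYP/def2-SVP, 49.2 kcal/mol, to B3LYP-D3(BJ)/def2-SVP, 47.8 kcal/mol. Over 62 steps of the class, computed alike, that change has a median of -0.8 kcal/mol; its middle eight tenths run from -1.5 kcal/mol to -0.2 kcal/mol: this step lies inside that span. For a next step of this class computed alike, add the class's median to its barrier at B3LYP/def2-SVP and allow 0.7 kcal/mol either way for the barrier at B3LYP-D3(BJ)/def2-SVP: it held in eight of ten or more of these steps. With nothing added this step's barriers at B3LYP/def2-SVP and at B3LYP-D3(BJ)/def2-SVP lie 1.4 kcal/mol apart; once the median is added the distance is 0.6 kcal/mol (the sum: 48.4 kcal/mol): within the allowance. This step belongs to the 62 steps counted.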